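Start with the groups on the reacting atoms, as the drawing gives them: `CC(=O)OCC(=O)[N:9]=[S@@:8](C)[CH2:4][C:1](C)=[CH2:5]>>CC(=O)OCC(=O)[N:9]([CH2:5][C:1](C)=[CH2:4])[S:8]C`. The step drawn here, read from left to right, is a [2,3] rearrangement of an allyl sulfilimine to an N-allyl sulfenamide. What sits on S8 in the reactant? A methyl group, the methylene carbon C4 and, through a double bond, N9; the drawing also marks S8 as a stereocentre. What does N9 carry? An acyl group, whose carbonyl carbon is joined to a methylene that bears an acetate ester. Look along the chain from C4 and you reach C1, which holds a methyl group and has a double bond to the terminal methylene C5. And the product? It is a sulfenamide: N9 has three single bonds, to the carbonyl carbon, to S8 and to C5, while S8 has two neighbours, N9 and its methyl carbon, and no stereocentre is marked. Which bonds are new, and which are gone? C5-N9 forms, and C4-S8 breaks. Between the carbons, C1-C4 rises to a double bond, and C5-C1 drops to a single bond. In the product, C4 is the terminal methylene and C5 is the methylene on N9.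

Reaction energies are differences between the reactant and the product, each at its lowest located minimum; one set of geometries, optimised at B3LYP-D3(BJ)/def2-SVP, serves both levels; electronic energies in the gas phase are used throughout. For this step the calculation gives a reaction energy of -26.8 kcal/mol at B3LYP-D3(BJ)/def2-SVP and of -17.9 kcal/mol at B3LYP-D3(BJ)/def2-TZVP: the reaction energy shifts by +8.9 kcal/mol. For this class (70 counted steps), the shift has its median at +8.7 kcal/mol; +7.9 kcal/mol to +9.6 kcal/mol holds eight of ten; among those counted, this step lies inside that span. With a further step of this class in hand, the reaction energy at B3LYP-D3(BJ)/def2-TZVP is estimated as the one at B3LYP-D3(BJ)/def2-SVP plus 8.7 kcal/mol, with a margin of 0.9 kcal/mol (how far that span reaches from its median); such a margin covers the move from one level to the other and says nothing of the error left at the second. On this step: -26.8 kcal/mol plus 8.7 kcal/mol gives -18.1 kcal/mol; the calculation at B3LYP-D3(BJ)/def2-TZVP has -17.9 kcal/mol, 0.2 kcal/mol away, inside the margin; without the median shift the two values lie 8.9 kcal/mol apart.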